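`COC[C:8]#[N+:7][N-:4][C:5](c1ccccc1)=[O:6]`

In the open-chain reactant, the atoms that matter run in a row: O6, C5, N4, N7, C8. C8 carries a methoxymethyl group through its methylene carbon and is joined to N7 by a triple bond. N7 bears a formal positive charge, and its neighbour N4 bears a formal negative charge. N4 is bonded to C5, a carbonyl carbon that also carries the phenyl ring and is double-bonded to O6. The two ends of the row are therefore O6 and C8. The drawn reaction is `COC[C:8]#[N+:7][N-:4][C:5](c1ccccc1)=[O:6]>>COC[c:8]1[n:7][n:4][c:5](-c2ccccc2)[o:6]1`. As drawn, from left to right, this step is a ring closure of an N-acyl nitrile imine to a 1,3,4-oxadiazole.

The drawing has one new bond, C8-O6, and it closes the row into a ring. In the same step, C5-O6 drops to a single bond and N4-C5 gains double-bond character. C8-N7 is a triple bond in the reactant and a ring bond in the product. The product is a five-membered ring of two carbons, two nitrogens and one oxygen, and neither nitrogen bears a formal charge. The phenyl ring and the methoxymethyl group both remain in place on the ring carbons.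

How high is the saddle point between these two structures? How far does that height depend on the kind of energy in which it is quoted? And where does the step end, relative to its start?

For all that comes next, the level is ωB97M-V/def2-TZVP//B3LYP-D3(BJ)/def2-SVP in the gas phase and the energies are given in electronic energy, unless something else is named; a barrier is counted from the reactant at its lowest located minimum. The starting point is the bare electronic energy, and the calculation finds a barrier of 4.4 kcal/mol in electronic energy above the reactant at its lowest located minimum at ωB97M-V/def2-TZVP//B3LYP-D3(BJ)/def2-SVP in the gas phase. With zero-point energy included, the step has a barrier of 3.7 kcal/mol in electronic energy with zero-point energy above the reactant at its lowest located minimum at ωB97M-V/def2-TZVP//B3LYP-D3(BJ)/def2-SVP in the gas phase. The matching shift is a clause of its own: going from electronic energy to electronic energy with zero-point energy at B3LYP-D3(BJ)/def2-SVP in the gas phase moves the barrier, counted from the reactant at its lowest located minimum, by 0.7 kcal/mol, which counts as about the same.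

Enthalpy is the next kind of energy, and here the ring closure has a barrier of 3.3 kcal/mol in enthalpy above the reactant at its lowest located minimum at ωB97M-V/def2-TZVP//B3LYP-D3(BJ)/def2-SVP in the gas phase. For this pair of kinds, going from electronic energy to enthalpy at B3LYP-D3(BJ)/def2-SVP in the gas phase lowers the barrier, counted from the reactant at its lowest located minimum, by 1.1 kcal/mol.

Free energy comes next, with every vibration treated as harmonic, and the ring closure then has a barrier of 4.4 kcal/mol in free energy (harmonic, 1 atm) above the reactant at its lowest located minimum at ωB97M-V/def2-TZVP//B3LYP-D3(BJ)/def2-SVP in the gas phase. The low modes can also be handled differently. The treatment after Grimme gives each vibration an entropy between that of a harmonic oscillator and that of a free rotor, closer to the rotor the softer the vibration, while zero-point energy and enthalpy stay harmonic. Under this treatment the saddle point has a barrier of 4.1 kcal/mol in free energy (low modes after Grimme, 1 atm) above the reactant at its lowest located minimum at ωB97M-V/def2-TZVP//B3LYP-D3(BJ)/def2-SVP in the gas phase.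

The standard state is the remaining setting. With the harmonic treatment, the calculation then places a barrier of 4.4 kcal/mol in free energy (harmonic, 1 M) above the reactant at its lowest located minimum at ωB97M-V/def2-TZVP//B3LYP-D3(BJ)/def2-SVP in the gas phase. With the treatment after Grimme, the ring closure has a barrier of 4.1 kcal/mol in free energy (low modes after Grimme, 1 M) above the reactant at its lowest located minimum at ωB97M-V/def2-TZVP//B3LYP-D3(BJ)/def2-SVP in the gas phase.

What remains is where the step leads. The step has a -39.3 kcal/mol reaction energy in electronic energy between the minima at the two ends of the path at ωB97M-V/def2-TZVP//B3LYP-D3(BJ)/def2-SVP in the gas phase. The same path has a -29.9 kcal/mol reaction energy in electronic energy between the minima at the two ends of the path at B3LYP-D3(BJ)/def2-SVP in the gas phase.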